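For the step `CO[C:5](=[CH2:3])[N-:8][N+:4]#[C:9]c1cccc(C#N)c1>>CO[C:5]1=[N:8][N:4]=[C:9](c2cccc(C#N)c2)[CH2:3]1`, how far does the barrier differ from level to level on one set of geometries?

One bond has to be made: C9-C3 forms. C9 is the carbon that bears the cyanophenyl ring, and C3 is the methylene end of the vinyl unit. No drawn bond breaks, yet others change with it. C5-C3 drops to a single bond, and N8-C5 rises to a double bond. C9-N4 is drawn triple in the reactant and double in the product, while N8-N4 is drawn single on both sides. N8 carries a formal minus charge and N4 a formal plus charge in the reactant, and the product `CO[C:5]1=[N:8][N:4]=[C:9](c2cccc(C#N)c2)[CH2:3]1` carries neither. That product has a five-membered ring made of C3, C5, N8, N4 and C9. The methoxy group on C5 and the cyano group on the aromatic ring are drawn alike on both sides. As drawn, from left to right, this step is a 1,5-electrocyclisation of an N-vinyl nitrile imine.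

The saddle point and the minima on both sides were optimised at B3LYP-D3(BJ)/def2-SVP, and every other level is a single point on those geometries. What does going to each of these levels do to the barrier? How high does the barrier then stand at each one? And what reaction energy belongs to each level?

Throughout, the level is B3LYP-D3(BJ)/def2-SVP in the gas phase, the energies are given in electronic energy and a barrier is counted from the reactant at its lowest located minimum, unless something else is named.

Now the shifts, one level at a time. Beginning with the first single point, from B3LYP-D3(BJ)/def2-SVP to M06-2X/6-31G(d)//B3LYP-D3(BJ)/def2-SVP the barrier, counted from the reactant at its lowest located minimum, moves by 0.3 kcal/mol: the two values count as about the same; both barriers are in electronic energy in the gas phase. Turning to the next functional, from B3LYP-D3(BJ)/def2-SVP to ωB97X-D/6-311+G(d,p)//B3LYP-D3(BJ)/def2-SVP the barrier, counted from the reactant at its lowest located minimum, falls by 1.9 kcal/mol; both barriers are in electronic energy in the gas phase. One basis set on, from B3LYP-D3(BJ)/def2-SVP to ωB97X-D/def2-TZVP//B3LYP-D3(BJ)/def2-SVP the barrier, counted from the reactant at its lowest located minimum, moves by 0.9 kcal/mol: the two values count as about the same; both barriers are in electronic energy in the gas phase. With the remaining level, from B3LYP-D3(BJ)/def2-SVP to ωB97M-V/def2-TZVP//B3LYP-D3(BJ)/def2-SVP the barrier, counted from the reactant at its lowest located minimum, falls by 3.1 kcal/mol; both barriers are in electronic energy in the gas phase.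

Next come the barriers themselves, in the same order. The geometry's own level opens the series with a barrier of 15.4 kcal/mol at B3LYP-D3(BJ)/def2-SVP in the gas phase, in electronic energy, above the reactant at its lowest located minimum. The first single point yields a barrier of 15.7 kcal/mol at M06-2X/6-31G(d)//B3LYP-D3(BJ)/def2-SVP in the gas phase, in electronic energy, above the reactant at its lowest located minimum. The second yields a barrier of 13.5 kcal/mol at ωB97X-D/6-311+G(d,p)//B3LYP-D3(BJ)/def2-SVP in the gas phase, in electronic energy, above the reactant at its lowest located minimum. The third yields a barrier of 14.5 kcal/mol at ωB97X-D/def2-TZVP//B3LYP-D3(BJ)/def2-SVP in the gas phase, in electronic energy, above the reactant at its lowest located minimum. The series closes with a barrier of 12.3 kcal/mol at ωB97M-V/def2-TZVP//B3LYP-D3(BJ)/def2-SVP in the gas phase, in electronic energy, above the reactant at its lowest located minimum.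

That leaves the product side of the step. For the two minima, the calculation opens with a -45.1 kcal/mol reaction energy at B3LYP-D3(BJ)/def2-SVP in the gas phase, in electronic energy, between the reactant and the product, each at its lowest located minimum. The single points, in the same order, begin with a -54.6 kcal/mol reaction energy at M06-2X/6-31G(d)//B3LYP-D3(BJ)/def2-SVP in the gas phase, in electronic energy, between the reactant and the product, each at its lowest located minimum and a -55.2 kcal/mol reaction energy at ωB97X-D/6-311+G(d,p)//B3LYP-D3(BJ)/def2-SVP in the gas phase, in electronic energy, between the reactant and the product, each at its lowest located minimum. Then come a -53.8 kcal/mol reaction energy at ωB97X-D/def2-TZVP//B3LYP-D3(BJ)/def2-SVP in the gas phase, in electronic energy, between the reactant and the product, each at its lowest located minimum and a -57.0 kcal/mol reaction energy at ωB97M-V/def2-TZVP//B3LYP-D3(BJ)/def2-SVP in the gas phase, in electronic energy, between the reactant and the product, each at its lowest located minimum.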